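I start from what is drawn. Partner A is `[H]/[C-:8]=[O+:1]\[H]`, which bears O1 and C8, and partner B is `[CH3:3]C#N`, which bears C3 and H3. In partner A, C8 has only two neighbours, a hydrogen and O1, and it is drawn with a formal negative charge against a positive one on O1. O1 carries a hydrogen of its own. In partner B, C3 is a methyl carbon, and the cyano group sits right next to it. H3 is one of the three methyl hydrogens.

What has to happen? The product `N#C[CH2:3][CH2:8][OH:1]` has C8 between C3 and H3. Two bonds form and one breaks. C8-H3 forms. C8-C3 forms. C3-H3 breaks. The reacting atoms C8, C3 and H3 make a ring of three atoms at the transition state.

Before any number, the expectation from the structures alone. The forecaster reasoned that O1 feeds its lone pair into the empty orbital on C8, so that C8 should be a poor acceptor. It reasoned that the cyano group next to C3 should weaken the methyl bond as a donor, so that the climb should be costly. The forecaster pictured H3 moving toward C8 while C3 would hang back. It thought that the transfer of H3 would have to go a long way before the system commits. The old bond to H3 was expected to be quite stretched and the new one already fairly short. The forecaster judged that the breaking bond would be slightly further along than the forming bond to H3.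

Now I look at the saddle point itself. The optimised structure has C8-H3 at 1.32 Å and C8-C3 at 2.41 Å and C3-H3 at 1.36 Å at the transition state. On the new bond to hydrogen, the forecast of 1.30 Å for C8-H3 was 0.02 Å too short, which counts as a hit. The forecast of 1.38 Å for C3-H3 was 0.02 Å too long, which counts as a hit.

How far has each bond come? A convention is needed here: the bond orders are of Wiberg's kind, in the IAO basis and the charges are IAO charges, at B3LYP-D3(BJ)/def2-SVP. C3-H3 has made 55% of its change in bond order at the transition state, and C8-H3 has made 54% of its change in bond order. Between these two, the blind forecast that C3-H3 would be further along than C8-H3 at the transition state stays open: the calculation does not settle it. The carbon-carbon bond is the remaining one: C8-C3 has made 36% of its change in bond order at the transition state. In the calculation, at the transition state, C8-C3 is less advanced than C8-H3.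

Which motion carries the system over the top? The structure has a single imaginary frequency of 1145i cm-1. Of the stretching of the three forming and breaking bonds in the imaginary mode, C3-H3 makes up 65%.

How high is the climb? The convention for energies: barriers are counted from the separated molecules; unless something else is named they are given in electronic energy, in the gas phase, at ωB97M-V/def2-TZVP//B3LYP-D3(BJ)/def2-SVP. I find a barrier of 10.0 kcal/mol in electronic energy above the separated molecules at ωB97M-V/def2-TZVP//B3LYP-D3(BJ)/def2-SVP in the gas phase. The blind forecast of 28.0 kcal/mol for the barrier in electronic energy above the separated molecules at ωB97M-V/def2-TZVP//B3LYP-D3(BJ)/def2-SVP in the gas phase was 18.0 kcal/mol too high.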